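What could the forecaster see, and what lay hidden from it? The drawing of the step was in view: `C[NH:2][C:1](=O)[C@H:7](C)[NH:6]C>>C[NH:2][C@H:7](C)[C:1](=O)[NH:6]C`. So was the list of bonds that change, with the level and the medium; no number of the calculation was.

Read as drawn, C1 is the carbonyl carbon and carries N2, which bears a methyl group. C7 is joined to C1 and carries a methyl group, a hydrogen and N6, which bears a methyl group of its own. C7-N2 and N6-C1 form; C7-N6 and N2-C1 break. The two nitrogens trade places between C1 and C7, and the reacting atoms form a ring of four atoms at the transition state. The drawing leaves three things open: how high the climb lies, how long the bonds at C1 are at the top, and where on the path the saddle point sits.

The forecaster reasoned that the two ends were the same compound apart from the inverted configuration at C7. The forecaster argued that a concerted double migration with mirror-related ends should have its transition state at the symmetric midpoint. It expected N2-C1 and N6-C1 to be equal in length at that point. Each should be stretched beyond a single bond and stop short of separation. The forecaster reasoned that the amide delocalization from N2 into the carbonyl group would be largely destroyed as N2 pivoted toward C7. It expected the four-membered array to force both nitrogens into bridging positions. It also expected poor orbital overlap in the concerted geometry. From these costs the forecaster inferred its figure for the barrier.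

A height needs its terms stated: unless something else is named, an energy here is an electronic energy at ωB97M-V/def2-TZVP on geometries from B3LYP-D3(BJ)/def2-SVP in the gas phase, and a barrier is counted from the minimum at the reactant end of the path. Do the two ends lie level? Between them the calculation places a 0.0 kcal/mol reaction energy in electronic energy between the minima at the two ends of the path at ωB97M-V/def2-TZVP//B3LYP-D3(BJ)/def2-SVP in the gas phase. And the climb from the reactant end? The step faces a barrier of 97.8 kcal/mol in electronic energy above the minimum at the reactant end of the path at ωB97M-V/def2-TZVP//B3LYP-D3(BJ)/def2-SVP in the gas phase. The blind forecast of 72.0 kcal/mol for the barrier in electronic energy above the minimum at the reactant end of the path at ωB97M-V/def2-TZVP//B3LYP-D3(BJ)/def2-SVP in the gas phase came out 25.8 kcal/mol too low.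

Is the top a genuine saddle point on a path with nothing else along it? The optimised structure has a single imaginary frequency of 309i cm-1, and the path has a single stage.

What of the bonds at C1? The breaking bond begins with N2-C1 measuring 1.36 Å at the reactant end of the path, and the transition state has N2-C1 measuring 1.50 Å at the transition state. The forecast of 1.95 Å for N2-C1 came out 0.45 Å too long. The forming bond settles at N6-C1 measuring 1.36 Å at the product end of the path, and the transition state has N6-C1 measuring 1.51 Å at the transition state. The forecast of 1.95 Å for N6-C1 came out 0.44 Å too long.

What of C7? There the breaking bond begins with C7-N6 measuring 1.45 Å at the reactant end of the path, and the forming bond settles at C7-N2 measuring 1.45 Å at the product end of the path. The transition state has C7-N6 measuring 2.26 Å at the transition state and C7-N2 measuring 2.27 Å. N6-C1 at the transition state, 1.51 Å, is shorter than C7-N6, 2.26 Å.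

Which stretches carry the motion through the saddle point? C7-N2 makes up 46% of the stretching of the four forming and breaking bonds in the imaginary mode, and C7-N6 makes up 43% of the stretching of the four forming and breaking bonds in the imaginary mode. Beside them, N6-C1 makes up 5% of the stretching of the four forming and breaking bonds in the imaginary mode, and N2-C1 makes up 6% of the stretching of the four forming and breaking bonds in the imaginary mode.

Distances alone leave one question open: how far has each bond come? That asks for a defined measure: by bond order is meant the Wiberg bond order in the IAO basis, by charge the IAO charge, at B3LYP-D3(BJ)/def2-SVP. Where does the charge sit at the two points? The path holds a charge of -0.03 e on C7 at the reactant end of the path beside a charge of 0.06 e on C7 at the transition state. For the carbonyl carbon the pair is a charge of 0.40 e on C1 at the reactant end of the path and a charge of 0.44 e on C1 at the transition state.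

Now the bonds themselves. The bond order of C7-N2 at the transition state, 0.31, is smaller than that of N6-C1, 0.83. The bond order of C7-N6 at the transition state, 0.29, is smaller than that of N2-C1, 0.83. What do these values come to as progress? C7-N2 has made 30% of its change in bond order at the transition state, and N6-C1 has made 67% of its change in bond order. For the two breaking bonds, C7-N6 has made 72% of its change in bond order, and N2-C1 has made 33% of its change in bond order. Across the four bonds the calculation reports a synchronicity of 0.75 at the transition state. The four forming and breaking bonds have made 50% of their change in bond order on average at the transition state. The blind forecast that the transition state would be central holds: the saddle point is central.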